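How high is the barrier when each of these two molecules carries its joined aromatic rings through alignment? The answer starts from the drawings. The first is `O=C1C2(CC[N:10]([c:7]3[c:5](-[c:3]4[c:4](cs[cH:8]4)[CH:1]=O)[cH:6]ncc3Cl)CC2)CCN1`, molecule A: a pyridine ring joined through C3-C5 to a thiophene ring. The pyridine also holds a chlorine and a piperidine ring attached through N10, and that piperidine shares one carbon with a five-membered lactam ring. The thiophene holds a formyl group at C4. The second is `[n:18]1[c:11]([c:15]([C:19](=[O:16])OC)[c:13](o1)C(=O)OC)-[c:20]1[c:14](ccc[cH:21]1)[O:12]Cc1ccc(cc1)Br`, molecule B: a benzene ring joined through C20-C11 to an isoxazole ring. The isoxazole holds methyl ester groups at C13 and C15, and the benzene holds a benzyl ether through O12, with a bromine on the far ring. The step, each time, is the passage of two joined aromatic rings through one plane. Both axes join a six-membered aromatic ring to a five-membered one, and each five-membered ring holds a carbonyl group on the carbon beside the axis. The source of both energies and geometries is the neural network potential OrbMol v2. What differs is the rim of each axis: the sulfur of molecule A sits one atom away from C3, whereas the ring nitrogen of molecule B is bonded to C11 itself. A sound answer now names the atoms that must pass each other. Around C3-C5 of molecule A, C7 bears a nitrogen substituent, C6 bears a hydrogen, C4 bears an acyl carbon and C8 bears a hydrogen. In the flat form of molecule A C4 lines up with C6, and C8 with C7. Now follow the motion along the first path. The twist of one ring against the other of molecule A is about 70° at the outset, 10° at the top and about 70° at the finish. Where C4 of molecule A passes C6, H1···H6 closes to 1.82 Å at the top. C1-C4 of molecule A turns as well on the way. The group joined through C7-N10 of molecule A turns as well. Barriers count from the first minimum, as gas-phase electronic energy. The path over that top gives a barrier of 11.7 kcal/mol for molecule A. One starting conformer of each molecule was followed. End minus start of molecule A is 0.2 kcal/mol, too little to call one the lower. The potential imitates ωB97M-V with def2-TZVPD. The second drawing is read in the same order. Next to the axis of molecule B, C21 bears a hydrogen, C14 bears an ether oxygen, N18 is bare and C15 bears an acyl carbon. In the flat form of molecule B C14 lines up with N18, and C21 with C15. The twist about C20-C11 of molecule B goes from about 85° at the outset to 2° at the top and to about 55° at the finish. C20-C11 of molecule B stays at 1.48 Å throughout. Where C14 of molecule B passes N18, the nearest approach is O12···N18 at 2.60 Å. On the edge where C21 of molecule B faces C15, the closest contact at the top is H21···C19 at 2.29 Å. C15-C19 of molecule B turns as well on the way. The path over this top gives a barrier of 5.1 kcal/mol for molecule B. Each molecule has one computed saddle point here, and others may exist. The end of molecule B lies at 0.9 kcal/mol against the start, which counts as level. From molecule B to molecule A the barrier goes up by 6.6 kcal/mol. Both drawings stay in view when that figure is read. These are different molecules, so a gap in barrier need not come from the axis alone.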